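The groups at the reacting atoms can be read directly from the reaction as drawn: `CC(C)C[C@H:4]([CH:8]=[CH2:9])[N+:6](C)(C)[O-:1]>>CC(C)C/[CH:4]=[CH:8]/[CH2:9][O:1][N:6](C)C`. As drawn, from left to right, this step is a [2,3]-Meisenheimer rearrangement of an allylic amine oxide. On the left, C4 is a stereocentre with four different substituents: a hydrogen, an isobutyl group, the vinyl group made up of C8 and C9, and the nitrogen N6. Besides C4, N6 bears two methyl groups and the oxygen O1, and the drawing gives it a formal positive charge. O1 is bonded to N6 alone and bears the formal negative charge, so the molecule as a whole is neutral. C8 bears one hydrogen and is joined by the double bond to C9, the terminal methylene carbon. O1 and C9 share no bond in the reactant: N6, C4 and C8 stand between them along the chain. That chain of five atoms takes in every atom whose bonding changes, and the isobutyl group and the two methyl groups stand outside it.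

Four changes separate the two drawings. C9-O1 forms, and C4-N6 breaks. C8-C4 rises to a double bond, and C9-C8 drops to a single bond. The nitrogen-oxygen bond is present on both sides. The product is an open chain with both formal charges gone. Its oxygen O1 now bears C9 as well as N6, and N6 is a neutral nitrogen with O1 and the two methyl groups. The new double bond between C4 and C8 is drawn trans, with the isobutyl group and C9 on opposite sides, and C4 is no longer a stereocentre. C4, C8 and C9 each keep their hydrogens.

In this class one molecule passes through the saddle point; level, geometries and harmonic frequencies: B3LYP-D3(BJ)/def2-SVP, gas phase; both barriers count from the reactant at its lowest located minimum. Zero-point energy is what a molecule's vibrations keep at absolute zero; a barrier takes in its change from starting point to saddle point. In electronic energy 10.1 kcal/mol, with zero-point energy 8.8 kcal/mol: this reaction's correction comes to -1.3 kcal/mol. 33 reactions counted for the class: a median correction of -1.5 kcal/mol, four in five between -1.7 kcal/mol and -0.9 kcal/mol. What to try on a further reaction of the class: take off 1.5 kcal/mol, allow a margin of 0.6 kcal/mol; at least four cases in five stayed inside that. Here: 10.1 kcal/mol less 1.5 kcal/mol leaves 8.6 kcal/mol, against 8.8 kcal/mol computed: 0.2 kcal/mol apart, inside the margin.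

How often such an estimate holds was counted on some computed cases of the class; for further cases it may hold less often.

On the same geometries the more reliable ωB97M-V/def2-TZVP gives this step an electronic barrier of 20.7 kcal/mol.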